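The question is how high the barrier of the ring closure `CCOc1ccc[c:6]([N:7]=[N+:2]=[N-:8])[n:9]1>>CCOc1ccc[c:6]2[n:7][n:2][n:8][n:9]12` lies, and what that number means when one saddle point can be quoted in several kinds of energy.

As drawn, the azide group sits on C6 and the ethoxy group on the other carbon next to N9, so the ring nitrogen N9 stands between the two substituted carbons. The end nitrogen of the azide is N8, and N9-N8 is the new bond. The product carries a five-membered ring fused to the six-membered ring. The step drawn here, read from left to right, is an azide-tetrazole ring closure.

From the structures one would expect the azide to bend away from its linear shape while N9 approaches N8. The forecaster pictured this as one concerted motion, and that motion would carry the cost of the barrier. The forecaster reasoned that the ethoxy group should raise the electron density on N9 and make it a better nucleophile toward N8, but the latter is probably mistaken, as an alkoxy group next to a pyridine nitrogen tends to make that nitrogen's lone pair less nucleophilic. On the forecaster's premise, the ethoxy group should lower the barrier. The forecaster argued that the six-membered ring should give up some of its own stabilisation while the new five-membered ring should supply a gain. The closed form was expected to lie below the open azide, with the ethoxy group nudging the balance further toward it.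

One convention applies from here on: energies are given in electronic energy at ωB97M-V/def2-TZVP//B3LYP-D3(BJ)/def2-SVP in the gas phase and a barrier is counted from the reactant at its lowest located minimum, unless something else is named. The starting point is the bare electronic energy, where the calculation gives a barrier of 22.5 kcal/mol in electronic energy above the reactant at its lowest located minimum at ωB97M-V/def2-TZVP//B3LYP-D3(BJ)/def2-SVP in the gas phase. The blind forecast of 22.0 kcal/mol for the barrier in electronic energy above the reactant at its lowest located minimum at ωB97M-V/def2-TZVP//B3LYP-D3(BJ)/def2-SVP in the gas phase came out 0.5 kcal/mol too low, which counts as a hit.

Zero-point energy is the first correction, and the step then stands at a barrier of 22.0 kcal/mol in electronic energy with zero-point energy above the reactant at its lowest located minimum at ωB97M-V/def2-TZVP//B3LYP-D3(BJ)/def2-SVP in the gas phase. The barrier, counted from the reactant at its lowest located minimum, moves by 0.5 kcal/mol when electronic energy with zero-point energy takes the place of electronic energy at B3LYP-D3(BJ)/def2-SVP in the gas phase: the two values count as about the same.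

The enthalpy of activation is the enthalpy difference between the transition state and the reactant, which takes in the zero-point energy, the thermal energy of vibration, rotation and translation, and the pressure-volume term. On that scale the step has a barrier of 21.3 kcal/mol in enthalpy above the reactant at its lowest located minimum at ωB97M-V/def2-TZVP//B3LYP-D3(BJ)/def2-SVP in the gas phase. The barrier, counted from the reactant at its lowest located minimum, falls by 1.2 kcal/mol when enthalpy takes the place of electronic energy at B3LYP-D3(BJ)/def2-SVP in the gas phase.

Free energy is the next kind, and the harmonic treatment yields a barrier of 23.0 kcal/mol in free energy (harmonic, 1 atm) above the reactant at its lowest located minimum at ωB97M-V/def2-TZVP//B3LYP-D3(BJ)/def2-SVP in the gas phase. The barrier, counted from the reactant at its lowest located minimum, moves by 0.5 kcal/mol when free energy (harmonic, 1 atm) takes the place of electronic energy at B3LYP-D3(BJ)/def2-SVP in the gas phase: the two values count as about the same. Treating the low modes after Grimme brings a barrier of 22.7 kcal/mol in free energy (low modes after Grimme, 1 atm) above the reactant at its lowest located minimum at ωB97M-V/def2-TZVP//B3LYP-D3(BJ)/def2-SVP in the gas phase. The barrier, counted from the reactant at its lowest located minimum, moves by 0.2 kcal/mol when free energy (low modes after Grimme, 1 atm) takes the place of electronic energy at B3LYP-D3(BJ)/def2-SVP in the gas phase: the two values count as about the same. The remaining choice is the standard state, and here the calculation reports a barrier of 23.0 kcal/mol in free energy (harmonic, 1 M) above the reactant at its lowest located minimum at ωB97M-V/def2-TZVP//B3LYP-D3(BJ)/def2-SVP in the gas phase beside a barrier of 22.7 kcal/mol in free energy (low modes after Grimme, 1 M) above the reactant at its lowest located minimum at ωB97M-V/def2-TZVP//B3LYP-D3(BJ)/def2-SVP in the gas phase.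

Where the step leads is the remaining question. The closure has a reaction energy of 2.8 kcal/mol in electronic energy between the reactant and the product, each at its lowest located minimum at ωB97M-V/def2-TZVP//B3LYP-D3(BJ)/def2-SVP in the gas phase. The blind forecast of -5.0 kcal/mol for the reaction energy in electronic energy between the reactant and the product, each at its lowest located minimum at ωB97M-V/def2-TZVP//B3LYP-D3(BJ)/def2-SVP in the gas phase came out 7.8 kcal/mol too low. The path has a reaction energy of 4.4 kcal/mol in electronic energy between the minima at the two ends of the path at ωB97M-V/def2-TZVP//B3LYP-D3(BJ)/def2-SVP in the gas phase. The same path has a reaction energy of 9.6 kcal/mol in electronic energy between the minima at the two ends of the path at B3LYP-D3(BJ)/def2-SVP in the gas phase.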